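`Clc1ccc([N:4]=[N+:9]=[N-:5])cc1.N#C[C:2]#[C:3]C#N`

One position varies in this series: the group on N4 of the azide. Nine groups are tried there: 4-chlorophenyl, trimethylsilyl, 3-fluorophenyl, 3-cyanophenyl, 4-fluorophenyl, 4-cyanophenyl, 3-chlorophenyl, (trimethylsilyl)methyl and isopropyl. The partner stays the same in all nine: `N#C[C:2]#[C:3]C#N`, whose triple bond joins C2 and C3 and carries a cyano group at each end.

What do the members share? The 4-chlorophenyl member, as drawn, shows the whole change: `Clc1ccc([N:4]=[N+:9]=[N-:5])cc1.N#C[C:2]#[C:3]C#N>>N#C[c:2]1[n:4](-c2ccc(Cl)cc2)[n:9][n:5][c:3]1C#N`. Two bonds form, N4-C2 and N5-C3. The three azide nitrogens N4, N9 and N5 and the two carbons C2 and C3 end up in one ring of five atoms, and the two cyano groups stay on C2 and C3. The same two bonds form in each of the nine reactions, and only the group on N4 differs from product to product.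

Where does the difference sit, and how can the groups be sorted? Each group is bonded directly to N4, one of the two azide atoms that take up a new bond. N5, the other one, lies at the opposite end of the azide chain, with N9 between them. Sorted by the atom on N4, the nine fall into two sets: in eight members a carbon is bonded to N4, and in the trimethylsilyl member a silicon. The carbon set divides again. Six members carry a phenyl ring with a chlorine, a fluorine or a cyano group at one of two ring places, as their names say. The isopropyl and (trimethylsilyl)methyl members have a ring-free carbon there, and in the second of these the silicon stands one carbon away from N4.

How high is the climb for each group? Energies are given in electronic energy at ωB97M-V/def2-TZVP//B3LYP-D3(BJ)/def2-SVP in the gas phase and a barrier is counted from the separated molecules, unless something else is named. The lowest barriers in electronic energy above the separated molecules at ωB97M-V/def2-TZVP//B3LYP-D3(BJ)/def2-SVP in the gas phase in the series are about the same: 12.4 kcal/mol for the (trimethylsilyl)methyl member and 13.1 kcal/mol for the isopropyl member. Silicon on N4 and a chlorinated ring stand side by side here: the barrier in electronic energy above the separated molecules at ωB97M-V/def2-TZVP//B3LYP-D3(BJ)/def2-SVP in the gas phase for the trimethylsilyl member, 15.1 kcal/mol, is lower than that for the 4-chlorophenyl member, 16.5 kcal/mol. Within the phenyl set, fluorine and the cyano group face each other at one ring place: the barrier in electronic energy above the separated molecules at ωB97M-V/def2-TZVP//B3LYP-D3(BJ)/def2-SVP in the gas phase for the 4-cyanophenyl member, 18.1 kcal/mol, is higher than that for the 4-fluorophenyl member, 16.0 kcal/mol. On the neighbouring ring place, the barrier in electronic energy above the separated molecules at ωB97M-V/def2-TZVP//B3LYP-D3(BJ)/def2-SVP in the gas phase for the 3-fluorophenyl member, 16.9 kcal/mol, and that for the 3-cyanophenyl member, 17.6 kcal/mol, are about the same. What remains is a barrier of 16.8 kcal/mol in electronic energy above the separated molecules at ωB97M-V/def2-TZVP//B3LYP-D3(BJ)/def2-SVP in the gas phase for the 3-chlorophenyl member. All nine span a range of 5.7 kcal/mol between the lowest and the highest value of the barrier in electronic energy above the separated molecules at ωB97M-V/def2-TZVP//B3LYP-D3(BJ)/def2-SVP in the gas phase in the series.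

How far have the new bonds come at the saddle point? The bond orders are of Wiberg's kind, in the IAO basis, at B3LYP-D3(BJ)/def2-SVP. The transition state is early in all nine members. In the phenyl set, at the transition state of the 4-fluorophenyl member, N4-C2 and N5-C3 are about equally far along. With a ring-free carbon on N4, N4-C2 stands at 25% of its change in bond order at the transition state of the (trimethylsilyl)methyl member, and N5-C3 stands at 19% of its change in bond order. With silicon on N4, N4-C2 stands at 28% of its change in bond order at the transition state of the trimethylsilyl member, and N5-C3 stands at 21% of its change in bond order.

What distances separate the reacting atoms at that point? In rising order of the length of N4-C2 at the transition state: the trimethylsilyl member, 2.04 Å, and the (trimethylsilyl)methyl member, 2.07 Å, and the isopropyl member, 2.07 Å, about the same; the 3-chlorophenyl member, 2.13 Å, and the 3-cyanophenyl member, 2.13 Å, and the 3-fluorophenyl member, 2.13 Å, and the 4-chlorophenyl member, 2.13 Å, and the 4-fluorophenyl member, 2.13 Å, and the 4-cyanophenyl member, 2.14 Å, about the same. For the other new bond the calculation has N5-C3 at 2.26 Å at the transition state of the (trimethylsilyl)methyl member, N5-C3 at 2.25 Å at the transition state of the isopropyl member and N5-C3 at 2.22 Å at the transition state of the trimethylsilyl member. Three of the phenyl members show N5-C3 at 2.16 Å at the transition state of the 4-fluorophenyl member, N5-C3 at 2.15 Å at the transition state of the 4-chlorophenyl member and N5-C3 at 2.14 Å at the transition state of the 4-cyanophenyl member. The remaining three show N5-C3 at 2.15 Å at the transition state of the 3-fluorophenyl member, N5-C3 at 2.15 Å at the transition state of the 3-chlorophenyl member and N5-C3 at 2.15 Å at the transition state of the 3-cyanophenyl member. Does the N5-C3 distance go along with the barrier here?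

Among the nine members, in every pair that differs in both, the lower barrier in electronic energy above the separated molecules at ωB97M-V/def2-TZVP//B3LYP-D3(BJ)/def2-SVP in the gas phase goes with the longer N5-C3 distance at the transition state; in seven further pairs the barrier differs though that distance does not.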